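A: The step as drawn: `C1N([C@@H](C)[C@H]1[OH:1])c1c(F)c2c(c(c(cn2C2CC2)C(O)=O)=O)cc1F.Cn1cc[n+:8]([C:9](C)=O)c1.CC(C)C([O-:7])=O>>Fc1c(c(F)c2n(C3CC3)cc(C(O)=O)c(c2c1)=O)N1C[C@H]([O:1][C:9](C)=O)[C@@H]1C.O=C(C(C)C)[OH:7].c1[n:8]cn(C)c1`.

B: What can be read off the left side?

A: The substrate has its hydroxyl, O1-H1, on a four-membered ring. A methyl group stands on the neighbouring ring carbon, and the ring nitrogen is attached to a fused bicyclic core with two fluorines, a carboxylic acid and a cyclopropyl group. In the acetyl methylimidazolium, the acetyl carbon C9 is bonded to N8 of a five-membered ring, and N8 carries the formal positive charge. The isobutyrate carries its formal negative charge on O7.

B: And the right side?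

A: O1 bears the acetyl group, O7 bears the former H1, and N8 is neutral. So O1-C9 and H1-O7 form, while C9-N8 and O1-H1 break.

B: What kind of step is that?

A: What happens here is an acyl transfer from an acyl imidazolium ion to an alcohol, with a carboxylate taking the proton.

B: What would somebody reason from the drawings?

A: The forecaster was given the drawings, the changing bonds, the method and what was asked, but no number. It reasoned that C9 should be a very strong electrophile because its nitrogen carries positive charge. The forecaster thought the imidazole would be an excellent leaving group. That should favour a low barrier.

B: Would the barrier then vanish?

A: The forecaster argued that electrostatics should bind the ion pair strongly in the gas phase. It reasoned that the transition state would have to reorganise that pair. The forecaster concluded that a barrier of real height should remain.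

B: And the geometry?

A: The forecaster reasoned that the alcohol should be a poor nucleophile until deprotonated. It expected considerable proton transfer at the moment O1 bonds to C9. It pictured O1-C9 as partly formed and much longer than a finished ester bond. It pictured O1-H1 as stretched, with the proton nearer O1 than O7.

B: Now the calculation.

A: The scale is gas-phase electronic energy, from the reactant-side minimum; at the start of the path the molecules form one complex. The energies and coordinates were obtained with OrbMol v2 (a neural network potential). The potential imitates ωB97M-V/def2-TZVPD. The electronic energies were corrected by a small network trained on related steps at the potential's target DFT level.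

B: How does the energy come out?

A: The balance of the step is a -24.2 kcal/mol reaction energy between the path's two minima, the products staying together as one complex. For the climb, the calculation finds a 3.4 kcal/mol barrier. The blind forecast of 12.0 kcal/mol for the barrier lies 8.6 kcal/mol over the calculated value. The barrier is counted from a single conformer and arrangement of the partners, and a lower one may exist.

B: Take the two bonds at N8 and O7 next.

A: GFN2-xTB yielded the bond orders, of Wiberg's kind. The saddle point carries C9-N8 with a bond order of 0.83 at the transition state and H1-O7 with a bond order of 0.38. On the side of N8, the computed structures have C9-N8 measuring 1.46 Å at the path's reactant end and a C9-N8 distance of 1.51 Å in the transition structure. On the side of O7, they have an H1-O7 separation of 0.98 Å at the product end and an H1-O7 distance of 1.25 Å at the saddle.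

B: Now the new bond to the acetyl carbon.

A: The calculation sets an O1-C9 distance of 1.37 Å at the product end beside O1-C9 of length 1.92 Å at the saddle point. The guess of 1.75 Å for O1-C9 is 0.17 Å shorter than the calculated value.

B: And the bond that gives up the proton?

A: The optimised structures have an O1-H1 distance of 1.02 Å at the path's start and an O1-H1 distance of 1.17 Å at the saddle point. The forecast of 1.20 Å for O1-H1 is 0.03 Å longer than the calculated value. Zero-point energy is left out of the electronic energies, while a hydrogen moves in this step. At the end of this path the imidazole has left the carbon; a shallow tetrahedral adduct on the way is not ruled out at the reference level.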